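`C=[C:2]1[O:4][C:9](=O)[C@@:5]1(C)C(=O)C(F)(F)F`

Which bonds have to be made and broken, and between which of the labelled atoms C2, O4, C5 and C9? Read them off the reaction as drawn: `C=[C:2]1[O:4][C:9](=O)[C@@:5]1(C)C(=O)C(F)(F)F>>C=[C:2]=[O:4].C[C:5](C(=O)C(F)(F)F)=[C:9]=O`. The step drawn here, read from left to right, is a [2+2] cycloreversion of a 4-alkylidene beta-lactone to two ketenes.

Start on the left. What do you have in the reactant? A ring of four atoms, running C2, O4, C9, C5 and back to C2. O4 is the ring oxygen, and it joins C2 to C9. C9 carries a carbonyl oxygen outside the ring, which makes this ring a lactone. C2 carries a methylene group outside the ring, held by a double bond. C5 is a quaternary carbon and a stereocentre: beyond its two ring bonds it bears a methyl group and a trifluoroacetyl group, a ketone carbonyl whose carbon holds the trifluoromethyl group.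

Which bonds go? C5-C2 breaks, and C9-O4 breaks. These are opposite sides of the ring, so the ring comes apart into two pieces with two ring atoms each: C2 leaves with O4, and C9 stays with C5. Does any pair of atoms that was apart in the reactant end up joined? No. The two ring bonds that survive change their order instead: O4-C2 rises to a double bond, and C5-C9 rises to a double bond.

What stands on the right, then? One molecule is the parent ketene, `C=[C:2]=[O:4]`, which holds C2 and O4. The other is `C[C:5](=[C:9]=O)C(=O)C(F)(F)F`, which holds C5 and C9; C5 still bears its methyl and trifluoroacetyl groups and is no longer a stereocentre.

The geometries come from B3LYP-D3(BJ)/def2-SVP; the barriers, electronic energies in the gas phase, count from the reactant at its lowest located minimum. This step's barrier reads 48.6 kcal/mol at M06-2X/def2-TZVP and 49.0 kcal/mol at ωB97M-V/def2-TZVP, a move by +0.4 kcal/mol. Its class, 54 steps computed alike, has a median of +0.5 kcal/mol for that change, with eight of ten from +0.1 kcal/mol to +1.0 kcal/mol: this step lies inside that span. Between M06-2X/def2-TZVP and ωB97M-V/def2-TZVP the class's median move is small, +0.5 kcal/mol: on a next step of this class computed alike it is the allowance that counts: 0.5 kcal/mol around the barrier at M06-2X/def2-TZVP with the median added, as in eight of ten or more of these steps. On this step itself 48.6 kcal/mol with the median added gives 49.1 kcal/mol, 0.1 kcal/mol from the 49.0 kcal/mol at ωB97M-V/def2-TZVP: within that allowance; with nothing added the two barriers lie 0.4 kcal/mol apart; this step is one of the 54 steps counted.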